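`CC[C:4](/[CH:2]=[CH:8]\C)=[O:1].C[CH:3]=[CH2:9]`

The question: how high does the barrier of this step come out at each of several levels of theory, and what does going to each level do to it?

Start with the structures. One molecule has a carbonyl group: O1 is double-bonded to C4, and C4 carries an ethyl group. C4 is also joined to C2, which is double-bonded to C8, and C8 bears a methyl group. In the alkene, C3 bears a methyl group and C9 is a methylene end. The reaction as drawn is `CC[C:4](/[CH:2]=[CH:8]\C)=[O:1].C[CH:3]=[CH2:9]>>CC[C:4]1=[CH:2][C@H:8](C)[CH2:9][C@@H:3](C)[O:1]1`. The step drawn here, read from left to right, is a hetero-Diels-Alder reaction of a heterodiene with an alkene.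

Reading across the arrow, C8-C9 forms and O1-C3 forms. These two new bonds close a six-membered ring in the product, built from O1, C4, C2, C8, C9 and C3. The drawing also has C4-O1 drop to a single bond, C8-C2 drop to a single bond, C9-C3 drop to a single bond and C2-C4 rise to a double bond. The ethyl group stays on C4, and the methyl groups stay on C8 and C3.

At the saddle point the reacting atoms form a ring of six atoms, and the transition state is endo. The saddle point and the minima on both sides were optimised at B3LYP-D3(BJ)/def2-SVP, and every other level here is a single point on those structures.

Three questions are open. What does going from that level to each of the others do to the barrier? How high does the barrier then stand at each level? What reaction energy does each level give?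

What follows is electronic energy at B3LYP-D3(BJ)/def2-SVP in the gas phase, with each barrier counted from the separated molecules, wherever nothing else is named.

The shifts come first, taken one name after another. For the first single point, going from B3LYP-D3(BJ)/def2-SVP to B3LYP/6-31G(d)//B3LYP-D3(BJ)/def2-SVP, in electronic energy in the gas phase, raises the barrier, counted from the separated molecules, by 7.5 kcal/mol. Next, going from B3LYP-D3(BJ)/def2-SVP to M06-2X/def2-TZVP//B3LYP-D3(BJ)/def2-SVP, in electronic energy in the gas phase, raises the barrier, counted from the separated molecules, by 5.7 kcal/mol. Last, going from B3LYP-D3(BJ)/def2-SVP to ωB97X-D/def2-TZVP//B3LYP-D3(BJ)/def2-SVP, in electronic energy in the gas phase, raises the barrier, counted from the separated molecules, by 6.9 kcal/mol.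

Now the barriers themselves, in the same order of levels. Keeping the structures of the saddle point and of the minima on both sides as B3LYP-D3(BJ)/def2-SVP gave them, the barrier in electronic energy above the separated molecules in the gas phase is 21.7 kcal/mol at B3LYP-D3(BJ)/def2-SVP, 29.2 kcal/mol at B3LYP/6-31G(d), 20.6 kcal/mol at B3LYP-D3(BJ)/6-31G(d), 27.4 kcal/mol at M06-2X/def2-TZVP and 28.6 kcal/mol at ωB97X-D/def2-TZVP.

The reaction energies remain, and they run through the same levels. The calculation gives a -30.5 kcal/mol reaction energy between the separate, relaxed molecules of the two sides, in electronic energy at B3LYP-D3(BJ)/def2-SVP in the gas phase. Beside it stands a -23.7 kcal/mol reaction energy between the separate, relaxed molecules of the two sides, in electronic energy at B3LYP/6-31G(d)//B3LYP-D3(BJ)/def2-SVP in the gas phase. Next comes a -30.5 kcal/mol reaction energy between the separate, relaxed molecules of the two sides, in electronic energy at B3LYP-D3(BJ)/6-31G(d)//B3LYP-D3(BJ)/def2-SVP in the gas phase. The fourth entry is a -31.9 kcal/mol reaction energy between the separate, relaxed molecules of the two sides, in electronic energy at M06-2X/def2-TZVP//B3LYP-D3(BJ)/def2-SVP in the gas phase. The set closes with a -30.4 kcal/mol reaction energy between the separate, relaxed molecules of the two sides, in electronic energy at ωB97X-D/def2-TZVP//B3LYP-D3(BJ)/def2-SVP in the gas phase.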